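Across `C[C@H:5](Oc1ccccc1)/[CH:2]=[CH:8]\[CH:1]=[CH2:4]>>C/[C:5](Oc1ccccc1)=[CH:2]/[CH:8]=[CH:1]\[CH3:4]`, one bond has to be made, H5-C4, and one has to be broken, H5-C5. As drawn, from left to right, this step is a [1,5]-sigmatropic hydrogen shift. The reactant, `[CH2:4]=[CH:1]/[CH:8]=[CH:2]\[C@H:5](C)Oc1ccccc1`, is an open-chain phenyl ether, and the benzene ring of its phenoxy group is the only ring drawn. C5 is a stereocentre with four different groups: a methyl group, the phenoxy group through its oxygen, the hydrogen H5 and the alkene carbon C2. A conjugated diene runs from C2: C2 is double-bonded to C8, C8 is singly bonded to C1, and C1 is double-bonded to C4, a methylene end. C2, C8 and C1 each bear one hydrogen, and C4 bears two. The C2-C8 double bond is drawn cis, with C5 and C1 on the same side. H5 thus passes from one end of a chain of five carbons, C5, C2, C8, C1 and C4, to the other end. The methyl group, the oxygen and the phenyl ring stand outside the list of bonds that change. In the product, `[CH3:4]/[CH:1]=[CH:8]\[CH:2]=[C:5](\C)Oc1ccccc1`, C5-C2 rises to a double bond and C8-C1 rises to a double bond, while C2-C8 and C1-C4 each drop to a single bond. C4 is now a methyl carbon that holds the former H5. C5 now bears its methyl group, the phenoxy oxygen and the doubly bonded C2. Across the C5-C2 double bond, the methyl group on C5 stands trans to C8, and across the C8-C1 double bond, C2 and C4 stand cis. The geometries come from B3LYP-D3(BJ)/def2-SVP; the barriers, electronic energies in the gas phase, count from the reactant at its lowest located minimum. From M06-2X/def2-TZVP to ωB97M-V/def2-TZVP this step's barrier goes from 40.9 kcal/mol to 40.7 kcal/mol: by -0.2 kcal/mol. The class's own record, 502 steps computed alike: a median move of +0.2 kcal/mol, eight of ten from -0.4 kcal/mol to +1.0 kcal/mol: this step lies inside that span. A small median move, +0.2 kcal/mol: on a next step of this class computed alike allow for 0.8 kcal/mol around the barrier at M06-2X/def2-TZVP with the median added: so near the sum came to the barrier at ωB97M-V/def2-TZVP in eight of ten or more of these steps. This step's own sum, 41.1 kcal/mol, misses its barrier at ωB97M-V/def2-TZVP by 0.4 kcal/mol: within the allowance.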